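`CO[C:9]([CH:1]=[O:7])=[C:8](C)[CH3:3]`

Notes to self, straight from the drawing: C9 carries a methoxy group and a formyl group, with C1 as the formyl carbon, which bears one hydrogen, and O7 as its oxygen. C9 is double-bonded to C8, and C8 carries two methyl groups, one of them C3, which holds the migrating hydrogen H3. The reaction as drawn is `CO[C:9]([CH:1]=[O:7])=[C:8](C)[CH3:3]>>CO/[C:9](=[CH:1]/[OH:7])[C:8](C)=[CH2:3]`. As drawn, from left to right, this step is a [1,5] sigmatropic shift of hydrogen from a methyl group, cis to the carbonyl group, to the oxygen of an enone or enal, giving a dienol. The C3-H3 bond breaks and the H3-O7 bond forms. C3-C8 rises to a double bond and C8-C9 drops to a single bond. C9-C1 rises to a double bond and C1-O7 drops to a single bond. New in the product `[CH2:3]=[C:8](C)/[C:9](=[CH:1]\[OH:7])OC` are a hydroxyl group on C1 and a methylene end at C3. The geometries come from B3LYP-D3(BJ)/def2-SVP; the barriers, electronic energies in the gas phase, count from the reactant at its lowest located minimum. At B3LYP-D3(BJ)/def2-SVP this step's barrier is 29.5 kcal/mol, at B3LYP-D3(BJ)/def2-TZVP 30.6 kcal/mol: a move by +1.1 kcal/mol. In its class the 225 steps computed alike have a median move of +1.1 kcal/mol; between +0.7 kcal/mol and +1.7 kcal/mol fall eight of ten moves: this step lies inside that span. What carries over to a next step computed alike is the barrier at B3LYP-D3(BJ)/def2-SVP plus the class's median, with an allowance of 0.6 kcal/mol, as an estimate of the barrier at B3LYP-D3(BJ)/def2-TZVP: the sum lay that near in eight of ten or more of the steps counted. Left as they are, this step's two barriers are 1.1 kcal/mol apart; counting the median in, the sum is 30.6 kcal/mol, the distance 0.0 kcal/mol: within the allowance. This step is one of the 225 steps counted.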